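Given `O=C=C(F)F` and `C#CC(C)(C)C1CC1`, which carbon of the triple bond ends up bonded to the carbonyl carbon, and does that choice show in the barrier?

Labels help here. In `O=[C:1]=[C:8](F)F`, C1 is the carbonyl carbon and C8 is the carbon carrying both fluorines, joined to C1 by a double bond. In `CC(C)(C1CC1)[C:6]#[CH:4]`, C4 is the terminal carbon with its one hydrogen, and C6 is the substituted carbon, attached to a quaternary centre that holds two methyl groups and a cyclopropyl ring. Two bonds form on each path. What differs is which carbon pairs with which.

One branch is the substituted carbon to carbonyl carbon path, `O=[C:1]=[C:8](F)F.CC(C)(C1CC1)[C:6]#[CH:4]>>CC(C)(C1CC1)[C:6]1=[CH:4][C:8](F)(F)[C:1]1=O`: C1-C6 forms and C8-C4 forms. Its product is `CC(C)(C1=CC(F)(F)C1=O)C1CC1`, where the carbonyl carbon is the ring neighbour of the substituted ring carbon. The other branch is the unsubstituted carbon to carbonyl carbon path, `O=[C:1]=[C:8](F)F.CC(C)(C1CC1)[C:6]#[CH:4]>>CC(C)(C1CC1)[C:6]1=[CH:4][C:1](=O)[C:8]1(F)F`: C1-C4 forms and C8-C6 forms. Its product is `CC(C)([C:6]1=[CH:4][C:1](=O)[C:8]1(F)F)C1CC1`, where the carbon with the two fluorines is the ring neighbour of the substituted ring carbon. Each product is a four-membered ring, and the two are isomers. On both paths C8-C1 drops to a single bond, and the triple bond between C4 and C6 ends up drawn as a ring double bond.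

Open questions for myself. At each transition state, how far have the two new bonds come? What barrier does each path have? Can one path be named over the other from those barriers? And what separates the two saddle points?

A note on wording: by bond order is meant the Wiberg bond order in the IAO basis, at B3LYP-D3(BJ)/def2-SVP.

Start with the substituted carbon to carbonyl carbon path. Its saddle point shows C8-C4 at 2.70 Å and C1-C6 at 1.95 Å at the transition state of the substituted carbon to carbonyl carbon path. Alongside these lengths, C1-C6 has covered 34% of the way to its product bond order, and C8-C4 has covered 9% of the way to its product bond order.

Now the unsubstituted carbon to carbonyl carbon path, where C1 meets C4 and C8 meets C6. Its saddle point shows C8-C6 at 2.83 Å and C1-C4 at 1.95 Å at the transition state of the unsubstituted carbon to carbonyl carbon path. Here C1-C4 has covered 34% of the way to its product bond order, and C8-C6 has covered 8% of the way to its product bond order.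

On to the heights of these two saddle points. Unless something else is named, an energy here is an electronic energy at ωB97M-V/def2-TZVP on geometries from B3LYP-D3(BJ)/def2-SVP in the gas phase and a barrier is counted from the separated molecules. For the pair, the barrier in electronic energy above the separated molecules at ωB97M-V/def2-TZVP//B3LYP-D3(BJ)/def2-SVP in the gas phase on the substituted carbon to carbonyl carbon path, 6.5 kcal/mol, and that on the unsubstituted carbon to carbonyl carbon path, 5.5 kcal/mol, are about the same.

How wide is the gap between them? The barrier in electronic energy above the separated molecules at ωB97M-V/def2-TZVP//B3LYP-D3(BJ)/def2-SVP in the gas phase of the unsubstituted carbon to carbonyl carbon path and that of the substituted carbon to carbonyl carbon path lie 1.0 kcal/mol apart, which counts as about the same.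

Can one path be named over the other? The unsubstituted carbon to carbonyl carbon path and the substituted carbon to carbonyl carbon path lie too close to name a winner.

That leaves the saddle points themselves. Which new bond is the one further along on each path? At the transition state of the substituted carbon to carbonyl carbon path, C1-C6 is further along than C8-C4. Same question on the other branch: at the transition state of the unsubstituted carbon to carbonyl carbon path, C1-C4 is further along than C8-C6.

Where do the saddle points stand along their paths? The transition state is early in both paths.

What about the far end of each path? Both rings hold C1, C8, C4 and C6, connected differently. For the two products, the reaction energy in electronic energy between the separate, relaxed molecules of the two sides at ωB97M-V/def2-TZVP//B3LYP-D3(BJ)/def2-SVP in the gas phase on the substituted carbon to carbonyl carbon path, -73.3 kcal/mol, and that on the unsubstituted carbon to carbonyl carbon path, -73.3 kcal/mol, are about the same.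

Final question for these notes: how far do the barriers hang on the method? The barrier in electronic energy above the separated molecules at B3LYP-D3(BJ)/def2-SVP in the gas phase on the unsubstituted carbon to carbonyl carbon path, 0.8 kcal/mol, is lower than that on the substituted carbon to carbonyl carbon path, 2.2 kcal/mol.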